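`CCO[C:6]1=[C:1](C(F)(F)F)[N:2](C)[C:4](=[O:5])[C:9]1=O>>CCO[C:6](/[C:1](C(F)(F)F)=[N:2]/C)=[C:9]=O.[C-:4]#[O+:5]`

`CC(=O)N(C)[C:6]1=[C:1](C(F)(F)F)[N:2](C)[C:4](=[O:5])[C:9]1=O>>CC(=O)N(C)[C:6](/[C:1](C(F)(F)F)=[N:2]/C)=[C:9]=O.[C-:4]#[O+:5]`

The two reactions shown share their class: either one, taken from left to right as drawn, is a loss of carbon monoxide from a pyrrole-2,3-dione to an imidoylketene.

In both reactions the left-hand side is a single molecule built on the same five-membered ring of C1, N2, C4, C9 and C6, and the right-hand side is two molecules, an open chain and carbon monoxide. The ring carries a methyl group on N2, a trifluoromethyl group on C1 and a carbonyl group on each of C4 and C9, with a double bond between C6 and C1. Two ring bonds are gone on the right-hand side: N2-C4 and C4-C9 break, which opens the ring and frees C4 with its oxygen O5. That pair is now carbon monoxide, and C4-O5, drawn double in the ring, is drawn triple. In the open chain N2-C1 rises to a double bond, C9-C6 rises to a double bond, and C6-C1 drops to a single bond. C9 and its oxygen thus form the ketene end of the chain, and C1 and N2 the imine.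

The one group that is changed sits on C6, on both sides of each reaction. The ethoxy member has it joined to C6 through oxygen, and the acetyl(methyl)amino member through a nitrogen bearing a methyl group and an acetyl group. C6 is thus an atom whose own bonds change, with C1 and C9 as its neighbours. On the left-hand side those two neighbours are bonded to N2 and C4, the atoms of one of the bonds that break, which places C6 one atom away from each of them.

The level B3LYP-D3(BJ)/def2-SVP and the gas phase are common to the four reaction energies; reaction energies are ranked with their signs, the more negative being the lower, and not ranked at 1.0 kcal/mol or less apart; both reaction energies are defined alike: the difference between the separate, relaxed molecules of the two sides, with the left-hand side subtracted; the same structures, optimised at B3LYP-D3(BJ)/def2-SVP, are used for both kinds of energy, and the harmonic frequencies come from that level; in the free energies the temperature is 298.15 K and each molecule is an ideal gas at 1 atm; both reactions split one molecule into two; the entropy gained with the new free motion enters only the free energy, with a minus sign.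

In electronic energy the reaction energy of the ethoxy member is 46.1 kcal/mol and that of the acetyl(methyl)amino member 39.7 kcal/mol; the acetyl(methyl)amino member's reaction energy is the lower of the two, by 6.4 kcal/mol.

The reaction energies in free energy are 29.8 kcal/mol (the ethoxy member) and 22.6 kcal/mol (the acetyl(methyl)amino member); the acetyl(methyl)amino member's reaction energy is the lower of the two, by 7.2 kcal/mol.

The difference, the acetyl(methyl)amino member's reaction energy less the ethoxy member's, is what a formal exchange would cost or give: the acetyl(methyl)amino member's reaction forwards together with the ethoxy member's backwards.

On going from electronic energy to free energy the reaction energy of the ethoxy member shifts by -16.3 kcal/mol, the one of the acetyl(methyl)amino member by -17.1 kcal/mol; the difference reads -6.4 kcal/mol in electronic energy and -7.2 kcal/mol in free energy and so changes by 0.8 kcal/mol.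

For 252 counted pairs from 158 reactions of the class, a reaction energy shifts by 16.5 kcal/mol in the median, a difference by 0.4 kcal/mol (sizes only); eight in ten differences change by 0.9 kcal/mol at most; of 196 pairs with a lower member in electronic energy, that member is still the lower in free energy in 190, the other one in none, and the call is too close in 6; this pair is one of the pairs counted for the class.

On a further pair from this class, take the difference as it stands in electronic energy and use that value in free energy: eight pairs out of ten stay within 0.9 kcal/mol; in 190 of the 196 ranked pairs the lower member stays the same; one reaction energy alone shifts by 16.5 kcal/mol in the median, at least double the 0.4 kcal/mol of a difference; agreement between the two settings is counted; the accuracy of the harmonic treatment is a separate matter.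

This pair: a change of 0.8 kcal/mol in the difference, within the 0.9 kcal/mol that covers eight pairs in ten; the acetyl(methyl)amino member stays the lower member, in electronic energy and in free energy.

How often such an estimate holds was counted on some computed cases of the class; for further cases it may hold less often.

The electronic reaction energies are better taken from ωB97M-V/def2-TZVP, which on the same geometries gives +35.2 kcal/mol for the ethoxy member and +30.1 kcal/mol for the acetyl(methyl)amino member.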